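Notes to self on one step, so I can rebuild it later.

Groups first. The drawing is `C1CC1[N+:2](=[CH2:4])[O-:3].FC(F)[C:5]1=[CH:8]CCC1>>FC(F)[C@:5]12CCC[C@H:8]1[O:3][N:2](C1CC1)[CH2:4]2`. N2 carries a cyclopropyl group and has the formal positive charge. It stands between O3, with the formal negative charge, and C4, a bare methylene end bound to N2 by a double bond. C5 carries the difluoromethyl group and C8 carries a single hydrogen, and the double bond between them lies inside the carbocycle. Partner A is `[CH2:4]=[N+:2]([O-:3])C1CC1`, which bears N2, O3 and C4, and partner B is `FC(F)[C:5]1=[CH:8]CCC1`, which bears C5 and C8. As drawn, from left to right, this step is a 1,3-dipolar cycloaddition of a nitrone to an alkene. The group on the reacting carbon of the ring sits under the dipole's middle atom, and the ring that holds the reacting double bond points away from that atom.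

Bonds to account for: C4-C5 and O3-C8 form, so two new bonds close the ring of the product. On the drawing, C4-N2 drops to a single bond and C5-C8 drops to a single bond. In the product C5 is a quaternary carbon with the difluoromethyl group still on it.

The forecaster reasoned that the difluoromethyl group would leave the alkene electron poor. It reasoned that the filled orbital of the nitrone would then govern the reaction and that this orbital would be richest on the oxygen end. O3 should therefore reach toward the more exposed C8. The less nucleophilic C4 would have to approach the more substituted C5, and that bond should trail. The forecaster expected O3-C8 to be the shorter bond and further along at the transition state. It expected C4-C5 to be the longer bond. For the barrier, the forecaster thought that a small methylene nitrone would be reactive. It thought that the trisubstituted alkene and a new bond at a quaternary-to-be carbon would raise the cost. The forecaster weighed the two and guessed one figure for the barrier above the complex.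

Now the saddle point itself, where the reacting atoms form a ring of five atoms. The optimised structure has C4-C5 at 2.16 Å and O3-C8 at 2.11 Å at the transition state. The forecast of 2.35 Å for C4-C5 proved 0.19 Å too long. For the oxygen end, the forecast of 2.05 Å for O3-C8 proved 0.06 Å too short, which counts as a hit. For scale, the finished ring has C4-C5 at 1.55 Å at the product end of the path and O3-C8 at 1.44 Å.

Next I want how far each bond has come, and the bond orders are of Wiberg's kind, in the IAO basis, at B3LYP-D3(BJ)/def2-SVP. C4-C5 stands at 40% of its change in bond order at the transition state, and O3-C8 stands at 37% of its change in bond order. The bond order of C4-C5 at the transition state, 0.38, and that of O3-C8, 0.35, are about the same. The calculation finds a synchronicity of 0.97 at the transition state. The blind forecast that O3-C8 would be further along than C4-C5 at the transition state does not hold: at the transition state, C4-C5 and O3-C8 are about equally far along. The bonds already present in the partners come out as C4-N2 with a bond order of 1.36 at the transition state, C5-C8 with a bond order of 1.43 and N2-O3 with a bond order of 1.21. The transition state is early, and the path runs in one stage.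

On to the energies: here the level is ωB97M-V/def2-TZVP//B3LYP-D3(BJ)/def2-SVP in the gas phase, energies are told in free energy (harmonic, 1 M) and a barrier is measured from the complex of the two partners, save where something else is named. The climb comes out as a barrier of 19.9 kcal/mol in free energy (harmonic, 1 M) above the complex of the two partners at ωB97M-V/def2-TZVP//B3LYP-D3(BJ)/def2-SVP in the gas phase. The blind forecast of 24.0 kcal/mol for the barrier in free energy (harmonic, 1 M) above the complex of the two partners at ωB97M-V/def2-TZVP//B3LYP-D3(BJ)/def2-SVP in the gas phase proved 4.1 kcal/mol too high.

What does it cost to bend each partner into shape? The electronic distortion energy of partner A at B3LYP-D3(BJ)/def2-SVP in the gas phase, 13.4 kcal/mol, is larger than that of partner B, 10.1 kcal/mol. Set beside that is an electronic interaction energy of -19.5 kcal/mol between the two distorted partners at the transition state at B3LYP-D3(BJ)/def2-SVP in the gas phase.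

Where does the step end? The path closes with a reaction energy that comes to -21.4 kcal/mol in free energy (harmonic, 1 M) between the minima at the two ends of the path at ωB97M-V/def2-TZVP//B3LYP-D3(BJ)/def2-SVP in the gas phase.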